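`CCC(C)=[C:1]=[O:3].O=[C:5]=[CH:9]Br`

An ethyl group and a methyl group sit on the carbon next to C1, and a bromine atom and a hydrogen sit on C9: `CCC(C)=[C:1]=[O:3].O=[C:5]=[CH:9]Br>>CC/C(C)=[C:1]1/[O:3][C:5](=O)[C@@H:9]1Br`

The step drawn here, read from left to right, is a [2+2] cycloaddition of two ketenes to a 4-alkylidene beta-lactone (the diketene type).

What is each molecule? The left-hand one is a ketene with C1 as its central carbon. C1 is doubly bonded to O3 on one side and, on the other, to the carbon that carries the ethyl and methyl groups. The right-hand one is a ketene with C5 as its central carbon. C5 is doubly bonded to an oxygen that bears no label and to C9, the end carbon with the bromine atom and the hydrogen.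

Which atoms are joined? Two bonds form, and each links one ketene to the other. C9 of the bromine-bearing ketene bonds to C1 of its partner, giving the new bond C9-C1. O3 bonds to C5, giving the new bond C5-O3.

What becomes of the double bonds at these atoms? C9-C5 drops to a single bond. C1-O3 drops to a single bond as well. No bond breaks in the structures as drawn.

What is new in the product? It holds a four-membered ring made of C1, O3, C5 and C9, with O3 as the ring oxygen. C1 now bears an exocyclic double bond to the carbon with the ethyl and methyl groups. C5 is now a ring carbonyl carbon, and C9 is a stereocentre bearing the bromine atom and the hydrogen.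

The geometries come from B3LYP-D3(BJ)/def2-SVP; the barriers, electronic energies in the gas phase, count from the separated molecules. +1.5 kcal/mol: by so much this step's barrier moves from B3LYP-D3(BJ)/def2-SVP, 17.8 kcal/mol, to B3LYP-D3(BJ)/def2-TZVP, 19.3 kcal/mol. That move has a median of +2.5 kcal/mol in its class (266 steps computed alike) and runs from +1.2 kcal/mol to +3.4 kcal/mol in eight of ten: this step lies inside that span. A next step of this class computed alike: its barrier at B3LYP-D3(BJ)/def2-SVP plus the class's median, give or take 1.3 kcal/mol, is what to expect at B3LYP-D3(BJ)/def2-TZVP: it held in eight of ten or more of these steps. Tried on this step: 20.3 kcal/mol expected, 19.3 kcal/mol found at B3LYP-D3(BJ)/def2-TZVP: off by 1.0 kcal/mol, inside the allowance.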